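Look at what is drawn. The azide `C[N:9]=[N+:6]=[N-:8]` has three nitrogens in a row: N9 carries a methyl group, N6 stands in the middle, and N8 at the other end is bare. Its partner is the trans alkene `CC(C)/[CH:2]=[CH:3]/C`: C2 bears an isopropyl group, C3 bears a methyl group, and each also holds one hydrogen.

What can happen when these two meet? Each end of the azide can bond to one alkene carbon, and you can pair them in two ways. Path 1 is `C[N:9]=[N+:6]=[N-:8].CC(C)/[CH:2]=[CH:3]/C>>CC(C)[C@H:2]1[N:8]=[N:6][N:9](C)[C@@H:3]1C`: N9-C3 and N8-C2 form. Path 2 is `C[N:9]=[N+:6]=[N-:8].CC(C)/[CH:2]=[CH:3]/C>>CC(C)[C@H:2]1[N:9](C)[N:6]=[N:8][C@@H:3]1C`: N9-C2 and N8-C3 form. Either way a five-membered ring closes, C2-C3 drops to a single bond, and N9-N6 drops to a single bond too. In the product of path 1, N9 is bonded to C3; in the product of path 2, N9 is bonded to C2.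

What would you guess from the drawings alone? The forecaster reasoned that neither alkyl group would bias the alkene much by electronic means. It reasoned that any gap in barrier would come mainly from the size of the groups meeting at the forming bonds. On path 2 the methyl group on N9 and the isopropyl group on C2 would be forced toward one another. Path 1 would put these two groups at opposite ends of the forming ring. The forecaster expected that path 1 would have the lower barrier.

Now the barriers. Energies are given in electronic energy at ωB97M-V/def2-TZVP//B3LYP-D3(BJ)/def2-SVP in the gas phase and a barrier is counted from the separated molecules, unless something else is named. The blind forecast that path 1 would have the lower barrier does not hold: the barrier in electronic energy above the separated molecules at ωB97M-V/def2-TZVP//B3LYP-D3(BJ)/def2-SVP in the gas phase on path 2, 20.7 kcal/mol, and that on path 1, 21.4 kcal/mol, are about the same.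

Turn next to the two saddle points. How far have the new bonds come there? The bond orders are of Wiberg's kind, in the IAO basis and the charges are IAO charges, at B3LYP-D3(BJ)/def2-SVP. N9-C3 has made 32% of its change in bond order at the transition state of path 1, and N8-C2 has made 35% of its change in bond order. On the other branch, N9-C2 has made 32% of its change in bond order at the transition state of path 2, and N8-C3 has made 36% of its change in bond order. Where does that place the saddle point on the way to the ring? The transition state is early in both paths.

Set the two paths side by side. The barrier in electronic energy above the separated molecules at ωB97M-V/def2-TZVP//B3LYP-D3(BJ)/def2-SVP in the gas phase of path 1 and that of path 2 lie 0.7 kcal/mol apart, which counts as about the same. Path 2 and path 1 lie too close to name a winner.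

What about the end nitrogens of the azide? The two paths are about the same in the charge on N9 and the charge on N8, all at the transition state. The alkene carbons swap partners between the paths, so follow each carbon by the nitrogen it meets. The carbon bonding to N8 shows -0.14 e on C2 at the transition state of path 1 and -0.14 e on C3 at the transition state of path 2. The carbon bonding to N9 shows -0.08 e on C3 at the transition state of path 1 and -0.09 e on C2 at the transition state of path 2.

And the two ring products? The reaction energy in electronic energy between the separate, relaxed molecules of the two sides at ωB97M-V/def2-TZVP//B3LYP-D3(BJ)/def2-SVP in the gas phase on path 2, -33.2 kcal/mol, and that on path 1, -33.6 kcal/mol, are about the same.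

One last look: take the barriers again, this time at the level used for the geometries. The barrier in electronic energy above the separated molecules at B3LYP-D3(BJ)/def2-SVP in the gas phase on path 2, 14.3 kcal/mol, and that on path 1, 14.9 kcal/mol, are about the same.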